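When the six-membered ring `C[C:5]1=[C:9](F)[CH2:2][O:6][S@@:1](=O)[CH2:8]1` gives up sulfur dioxide, what separates the endo path from the exo path? Begin with what the drawing fixes. S1 sits in the ring, bonded to O6 and to C8, and it carries a further oxygen outside the ring. C2 links O6 to C9. C9 bears the fluorine, C5 bears the methyl group, and C5 and C9 share the ring's double bond. C8 closes the ring by joining C5 to S1.

The change as drawn is `C[C:5]1=[C:9](F)[CH2:2][O:6][S@@:1](=O)[CH2:8]1>>C[C:5]([C:9](F)=[CH2:2])=[CH2:8].O=[S:1]=[O:6]`. Two bonds break: C8-S1 and C2-O6. The four ring carbons stay joined and leave as the open chain `[CH2:8]=[C:5](C)[C:9](=[CH2:2])F`, and S1 leaves with both oxygens as `O=[S:1]=[O:6]`. Reading the two sides against each other, C8-C5 rises to a double bond, C9-C2 rises to a double bond, C5-C9 drops to a single bond, and O6-S1 rises to a double bond.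

Now the second path. It starts from `C[C:5]1=[C:9](F)[CH2:2][O:6][S@:1](=O)[CH2:8]1`, which is drawn with the opposite configuration at S1 and has the same connections atom for atom. The two drawn reactants are mirror images, and either enantiomer can take either path. The same two bonds break, and the same pair of molecules comes out. In both transition states the reacting atoms form a ring of six atoms. The fork therefore lies in no bond at all. It lies in the shape of the transition state, endo on one path and exo on the other.

That leaves three things to be known. How far has each path come at its transition state? What energy does each path have to find? And what else, if anything, tells the two transition states apart?

Progress needs a yardstick, and here it is this: the bond orders are of Wiberg's kind, in the IAO basis, at B3LYP-D3(BJ)/def2-SVP. Take the bond to sulfur. For the endo path, C8-S1 stands at 48% of its change in bond order at the endo transition state. For the exo path, C8-S1 stands at 53% of its change in bond order at the exo transition state.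

Energies come next, and their terms have to be stated: the setting, unless another is named: electronic energy, ωB97M-V/def2-TZVP//B3LYP-D3(BJ)/def2-SVP, the gas phase, with a barrier measured from the reactant at its lowest located minimum. Both paths end in the same pair of molecules, and a careful reader still asks whether the energy of the overall change tells them apart. Here the two stand side by side: the reaction energy in electronic energy between the separate, relaxed molecules of the two sides at ωB97M-V/def2-TZVP//B3LYP-D3(BJ)/def2-SVP in the gas phase on the endo path, 7.3 kcal/mol, and that on the exo path, 7.3 kcal/mol, are about the same.

What of the barriers themselves? Set side by side, going from the endo path to the exo path raises the barrier in electronic energy above the reactant at its lowest located minimum at ωB97M-V/def2-TZVP//B3LYP-D3(BJ)/def2-SVP in the gas phase by 2.3 kcal/mol, from 25.3 kcal/mol to 27.6 kcal/mol. The verdict of the calculation is plain: the endo path is favoured over the exo path, of the paths computed.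

A gap alone names no difference in structure, so the two saddle points have to be questioned one property at a time. Where does each stand along its path? The transition state is central in both paths. How much of the bond change has been made at those points? The two paths are about the same in the mean share of their change in bond order that the two breaking bonds have made and the share of its change in bond order that C2-O6 has made, all at the transition state. How evenly do the two breaking bonds go? On this measure the paths part: the synchronicity at the exo transition state, 0.97, is larger than that at the endo transition state, 0.90.

One last check remains. How far does the gap hang on the level of calculation? For the level that supplied the geometries, the barrier in electronic energy above the reactant at its lowest located minimum at B3LYP-D3(BJ)/def2-SVP in the gas phase on the endo path, 21.1 kcal/mol, is lower than that on the exo path, 22.2 kcal/mol.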